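How far along its path does the saddle point of this azide and alkene step lie, and where does that stand among other steps of its kind?

Let us begin at the reactant end of the path, where no bond has started to change and both partners still hold every bond as drawn. One partner is the azide `N#CC[N:4]=[N+:6]=[N-:1]`, and the other is the alkene `CS(=O)(=O)[C:9](C)=[CH2:3]`. The whole step as drawn is `N#CC[N:4]=[N+:6]=[N-:1].CS(=O)(=O)[C:9](C)=[CH2:3]>>CS(=O)(=O)[C@:9]1(C)[N:1]=[N:6][N:4](CC#N)[CH2:3]1`. As drawn, from left to right, this step is a 1,3-dipolar cycloaddition of an azide to an alkene.

Look at the azide. Its three nitrogens form a chain, with N6 in the middle. N4 is the inner end of the chain: it is joined to N6 by a double bond, and it carries a methylene group, which in turn carries a cyano group. N6 bears a formal positive charge. N1 is the outer end of the chain, bears a formal negative charge and has no substituent.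

Now look at the alkene. Its double bond joins C3 and C9. C3 is a methylene end with two hydrogens. C9 has no hydrogen: it carries a methyl group and a methylsulfonyl group, and the sulfur of that group is bonded directly to C9. The two ends of the alkene differ, then, and so do the two ends of the azide.

Next, read the product from its structure. Two bonds form: N4-C3 is a new bond, and N1-C9 is a new bond. C3-C9 drops to a single bond. N4-N6 drops to a single bond. N6-N1 is drawn as a double bond in the azide and again in the product. Going round the product, we pass C9, N1, N6, N4 and C3 and return to C9, which makes a five-membered ring. The formal charges of the azide are gone from this drawing.

The substituents stay where they were. N4 keeps its methylene group with the cyano group on it, and C9 keeps its methyl group and its methylsulfonyl group. C9 is drawn as a stereocentre in the product. The inner nitrogen of the azide has joined the methylene end of the alkene, and the outer nitrogen has joined the carbon that bears both substituents.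

Counted from the complex of the two partners, the energies are electronic, at B3LYP-D3(BJ)/def2-SVP in the gas phase; how far a bond has come is measured by the share made of its change in Wiberg bond order from end to end of the path. The step has a barrier of 21.6 kcal/mol and a reaction energy of -20.4 kcal/mol. The saddle point in numbers: N4-C3 2.09 Å (bond order 0.37) and N1-C9 2.22 Å (bond order 0.31). On the mean the two forming bonds have come 35% of their way at the saddle point; the 434 steps of its class computed alike show a median of 35%, eight of ten between 26% and 39%: this step lies inside that span. Halved at the median of their reaction energies, -21.0 kcal/mol, these steps show a median of 34% at the saddle points of the more downhill half and of 37% in the other half: in this class the bonds have come less far at the saddle points of the more downhill steps; this step is of the less downhill half. Its class beside two others computed alike, in the order of their median reaction energies; each gives that median and the median of how far the bonds have come at the saddle points: 57 steps of the kind a 1,3-dipolar cycloaddition of an azomethine imine to an alkyne: -58.7 kcal/mol, 24%; this step's own class, 434 steps: -21.0 kcal/mol, 35%; 508 steps of the kind a [1,5]-sigmatropic hydrogen shift: -3.4 kcal/mol, 49%. Eight of ten or more of the steps of this step's class keep within 9 points of its median; allow for as much on a next step of the class; less far the more downhill that next step is.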